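Start with the groups at the reacting atoms, as the step is drawn: `CC(=O)Oc1cccc([C:5]#[N+:9][S-:3])c1.[CH:8]#[CH:2]>>CC(=O)Oc1cccc(-[c:5]2[n:9][s:3][cH:2][cH:8]2)c1`. As drawn, from left to right, this step is a 1,3-dipolar cycloaddition of a nitrile sulfide to an alkyne. The left-hand molecule has a benzene ring with two groups on it, meta to each other. One is an acetoxy group, an ester joined to the ring through its oxygen. The other is the chain C5, N9, S3, with C5 bonded directly to the ring. C5-N9 is drawn as a triple bond. N9 stands in the middle of the chain, carries a formal positive charge and has no further group. S3 is the end atom of the chain, carries a formal negative charge and bears nothing beyond N9. The other molecule is acetylene, and C8-C2 is drawn as a triple bond. Each of C8 and C2 bears one hydrogen and no other group. Of the four atoms that form a new bond, C5 alone bears a carbon group: the substituted benzene ring. Two bonds form in this step. C5-C8 forms between the ring-bearing end of the chain and one alkyne carbon. S3-C2 forms between the sulfur end of the chain and the other alkyne carbon. N9 takes part in neither new bond. C5-N9 and C8-C2, each drawn as a triple bond on the left, are drawn as ring bonds on the right. As drawn, no bond breaks. What is new in the product is a five-membered ring of one sulfur, one nitrogen and three carbons, drawn with no formal charges. In that ring C5 bears the benzene ring with its acetoxy group, C8 and C2 each bear their hydrogen, and S3 now bears C2 as well as N9.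

In this class two molecules meet at the saddle point; level, geometries and harmonic frequencies: B3LYP-D3(BJ)/def2-SVP; ideal gases, 298.15 K, 1 atm each; barriers count from the separated molecules. The Gibbs free energy of activation is the electronic barrier plus the changes in zero-point energy and thermal enthalpy, plus the entropy term, which is minus the temperature times the change in entropy. The barrier goes from 5.3 kcal/mol in electronic energy to 16.4 kcal/mol in free energy: by +11.1 kcal/mol. By itself the entropy term is +11.0 kcal/mol: two molecules that moved freely are one unit at the saddle point, and that motion is now vibration. 337 reactions counted for the class: a median correction of +12.0 kcal/mol, four in five between +10.6 kcal/mol and +13.8 kcal/mol; here it lies inside that range. For a further reaction of the class: its electronic barrier plus 12.0 kcal/mol, margin 1.8 kcal/mol: enough in at least four of five counted reactions. This reaction's own sum, 17.3 kcal/mol, misses the computed 16.4 kcal/mol by 0.9 kcal/mol: inside the margin.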